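On the drawing `C[C:7](=O)[NH:5][C:1](N)=[O:4]>>[H]/[N:5]=[C:1](\N)[O:4][C:7](C)=O`, an acetyl group sits on N5, and N5 is also joined to C1, which bears a terminal amino group and the carbonyl oxygen O4. The bonds that change in this step: a carbon-oxygen bond forms, a carbon-nitrogen bond breaks, a carbon-nitrogen single bond becomes a double bond and a carbon-oxygen double bond becomes a single bond; the members of its class, steps that start from one molecule, drawn from two public data sets and recomputed here, share this pattern. For the class it counts which bonds change and which of them share an atom, nothing else in the molecule; no member has more than 10 non-hydrogen atoms. Notes to self on the structures: the reactant is acetylurea, with N5 standing between the two carbonyl carbons C1 and C7 and carrying one hydrogen. C7 bears the methyl group and an unlabelled carbonyl oxygen. C1 carries two nitrogens, N5 and the amino nitrogen, and of these N5 is the reacting one. Reactant and product are isomers, and neither carries a formal charge. The acetyl group passes from N5 to O4. C7-O4 forms and N5-C7 breaks; N5-C1 rises to a double bond and C1-O4 drops to a single bond. At the saddle point the reacting atoms C7, N5, C1 and O4 form a ring of four atoms. The product is an isourea with the acetyl group on oxygen: O4 now bridges C1 and C7, and N5 is an imine nitrogen that keeps its hydrogen. Counted from the minimum at the reactant end of the path: electronic energies, gas phase, geometries from B3LYP-D3(BJ)/def2-SVP throughout. This step's barrier reads 44.2 kcal/mol at M06-2X/def2-TZVP and 42.3 kcal/mol at ωB97M-V/def2-TZVP, a move by -1.9 kcal/mol. In its class, 122 steps computed alike, the same change comes to -2.3 kcal/mol in the median and to between -3.6 kcal/mol and -1.6 kcal/mol in eight of ten: this step lies inside that span. Take the barrier at M06-2X/def2-TZVP of a next step computed alike and add the median of its class; the barrier at ωB97M-V/def2-TZVP should lie within 1.3 kcal/mol of that: the sum lay that near in eight of ten or more of the steps counted. With nothing added this step's barriers at M06-2X/def2-TZVP and at ωB97M-V/def2-TZVP lie 1.9 kcal/mol apart; once the median is added the distance is 0.4 kcal/mol (the sum: 41.9 kcal/mol): within the allowance. The 122 steps counted include this step.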